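The bonds that have to be made and broken in `C/[N+:8]([CH2-:1])=[CH:2]/C#N.O=[N+]([O-])[CH:6]=[CH2:9]>>C[N:8]1[CH2:1][CH2:9][C@@H:6]([N+](=O)[O-])[C@H:2]1C#N` can be read from the labels: C2-C6 and C1-C9 form, C6-C9 drops to a single bond, and no bond breaks outright. The left-hand partner, `[CH2-:1]/[N+:8](C)=[CH:2]\C#N`, is an azomethine ylide. Its nitrogen N8 carries a methyl group and a formal positive charge. C1 is a methylene end with a formal negative charge, and C2 carries one hydrogen and the cyano group and is joined to N8 by the drawn double bond. The other partner, `[CH2:9]=[CH:6][N+](=O)[O-]`, is nitroethylene: C6 carries the nitro group, and C9 is the methylene end of the alkene. Each end of the ylide meets one alkene carbon, C1 pairing with C9 and C2 with C6. Three atoms of the ylide and two of the alkene make up the ring of the product `C[N:8]1[CH2:1][CH2:9][C@@H:6]([N+](=O)[O-])[C@H:2]1C#N`, which has five members: N8, C1, C9, C6 and C2. In this product N8 is a neutral ring nitrogen with three single bonds, and C1 and C9 are ring methylene groups. The cyano group stays on C2 and the nitro group on C6, and both of these neighbouring ring carbons are drawn as stereocentres. C2-C6 and C1-C9 form in the same step, which passes through one saddle point, exo in shape. How high is this saddle point?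

Each number in a solvent rests on single points at the gas-phase geometries, in electronic energy at B3LYP-D3(BJ)/def2-SVP, and is set against the gas phase; the barrier is counted from the complex of the two partners; up to 0.5 kcal/mol counts as about the same. The calculation gives a barrier of 0.9 kcal/mol in the gas phase. N8 links C1 and C2 in the ylide and in the product alike. For acetonitrile, the conductor-like model lowers the barrier by 0.6 kcal/mol; SMD lowers it by 0.6 kcal/mol. The cyano group remains attached to C2 from the left side of the drawn reaction to the right. For toluene, the conductor-like model lowers the barrier by 0.3 kcal/mol; SMD lowers it by 0.3 kcal/mol: both count as about the same as in the gas phase. The methyl group stays on N8 throughout the step. Acetonitrile and toluene leave the barrier about where the other does, 0.3 kcal/mol apart, both in the conductor-like model. By charge is meant the IAO charge. The labelled atoms are C1, C2 and N8 of the ylide and C6 and C9 of the alkene, and at them C2-C6 and C1-C9 form while C6-C9 drops to a single bond. The labelled atoms bear about as much charge, whatever its sign, at the transition state as at the reactant end of the path. Take 100 steps computed alike whose labelled atoms bear about as much charge, signs aside, at the transition state: acetonitrile in the conductor-like model lowers the barrier in 51 of them, leaves it about the same in 33 and raises it in 16; this step is among the 51 with the lower barrier; in SMD acetonitrile lowers this step's barrier.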